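What exactly should I quote as the barrier for this step, and where does the step lead?

Let us start with the drawing, and read the groups before any energy: `CC[C:3](=O)[N:4](C)/[CH:7]=[N:5]/c1cccnc1>>CC[C:3](=O)[N:5](c1cccnc1)/[CH:7]=[N:4]/C`. On the left, C3 is the carbonyl carbon of a propanoyl group, and it sits on N4. N4 also carries a methyl group and is bonded to C7, which bears one hydrogen. C7 is doubly bonded to N5, and N5 carries the pyridyl ring. On the right, the propanoyl group sits on N5 beside the pyridyl ring, and N4 has its methyl group and C7.

The step drawn here, read from left to right, is a 1,3-shift of an acyl group between the two nitrogens of an amidine.

Reading the two sides against each other, C3-N5 forms and C3-N4 breaks. N4-C7 rises to a double bond, and C7-N5 drops to a single bond.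

What would one guess from the structures alone? The forecaster reasoned that the angles at C3, N4 and N5 would be far from their preferred values. It argued that the amide link would have to be partly broken before the new bond forms. The pyridyl ring was thought to make N5 a weak nucleophile, and the forecaster concluded that this would do nothing to ease the barrier.

For the end of the step, the forecaster reasoned that amide sharing would be strongest on the methyl-bearing nitrogen. It expected the reactant's pyridyl ring to stay conjugated with the imine double bond. The product's aryl nitrogen should share its lone pair between the carbonyl and the ring, and the methyl imine should gain no conjugation. The product should therefore be somewhat less stable than the reactant.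

Now for the numbers. Unless something else is named, barriers are counted from the reactant at its lowest located minimum and given in electronic energy, in the gas phase, at ωB97M-V/def2-TZVP//B3LYP-D3(BJ)/def2-SVP.

The saddle point stands at a barrier of 40.3 kcal/mol in electronic energy above the reactant at its lowest located minimum at ωB97M-V/def2-TZVP//B3LYP-D3(BJ)/def2-SVP in the gas phase. The blind forecast of 30.0 kcal/mol for the barrier in electronic energy above the reactant at its lowest located minimum at ωB97M-V/def2-TZVP//B3LYP-D3(BJ)/def2-SVP in the gas phase came out 10.3 kcal/mol too low.

That is the bare figure, and we can now walk through the other kinds of energy one at a time. The first stop is a barrier of 38.4 kcal/mol in electronic energy with zero-point energy above the reactant at its lowest located minimum at ωB97M-V/def2-TZVP//B3LYP-D3(BJ)/def2-SVP in the gas phase. The second stop is a barrier of 38.4 kcal/mol in enthalpy above the reactant at its lowest located minimum at ωB97M-V/def2-TZVP//B3LYP-D3(BJ)/def2-SVP in the gas phase.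

The free energy of activation is the difference in free energy between the saddle point and the starting minimum, the quantity that enters a rate.

For this step the calculation arrives at a barrier of 38.3 kcal/mol in free energy (harmonic, 1 atm) above the reactant at its lowest located minimum at ωB97M-V/def2-TZVP//B3LYP-D3(BJ)/def2-SVP in the gas phase. With the standard state changed, it reports a barrier of 38.3 kcal/mol in free energy (harmonic, 1 M) above the reactant at its lowest located minimum at ωB97M-V/def2-TZVP//B3LYP-D3(BJ)/def2-SVP in the gas phase. Going from electronic energy to free energy (harmonic, 1 atm) at B3LYP-D3(BJ)/def2-SVP in the gas phase lowers the barrier, counted from the reactant at its lowest located minimum, by 2.0 kcal/mol.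

The treatment of low modes comes next, and here we meet a barrier of 38.5 kcal/mol in free energy (low modes after Grimme, 1 atm) above the reactant at its lowest located minimum at ωB97M-V/def2-TZVP//B3LYP-D3(BJ)/def2-SVP in the gas phase. Its partner for the other standard state is a barrier of 38.5 kcal/mol in free energy (low modes after Grimme, 1 M) above the reactant at its lowest located minimum at ωB97M-V/def2-TZVP//B3LYP-D3(BJ)/def2-SVP in the gas phase.

You should also ask where the count begins. The minimum at the reactant end of the path is a starting point of its own, and from it the calculation has a barrier of 37.2 kcal/mol in electronic energy above the minimum at the reactant end of the path at ωB97M-V/def2-TZVP//B3LYP-D3(BJ)/def2-SVP in the gas phase.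

Last, we come to where the step leads. The path has a reaction energy that comes to 7.3 kcal/mol in electronic energy between the minima at the two ends of the path at B3LYP-D3(BJ)/def2-SVP in the gas phase. It also has a reaction energy that comes to 6.1 kcal/mol in electronic energy between the minima at the two ends of the path at ωB97M-V/def2-TZVP//B3LYP-D3(BJ)/def2-SVP in the gas phase. The step has a reaction energy that comes to 4.6 kcal/mol in electronic energy between the reactant and the product, each at its lowest located minimum at ωB97M-V/def2-TZVP//B3LYP-D3(BJ)/def2-SVP in the gas phase. The blind forecast of 3.0 kcal/mol for the reaction energy in electronic energy between the reactant and the product, each at its lowest located minimum at ωB97M-V/def2-TZVP//B3LYP-D3(BJ)/def2-SVP in the gas phase came out 1.6 kcal/mol too low, which counts as a hit.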